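`CO[C:9](=[CH2:7])[O:4][CH2:6][C:3](c1cc(F)cc(F)c1)=[CH2:8]>>CO[C:9]([CH2:7][CH2:8][C:3](c1cc(F)cc(F)c1)=[CH2:6])=[O:4]`

`CO[C:9](=[CH2:7])[O:4][CH2:6][C:3](C(=O)N(C)C)=[CH2:8]>>CO[C:9]([CH2:7][CH2:8][C:3](C(=O)N(C)C)=[CH2:6])=[O:4]`

The pair shown is made of two reactions of a single class: from left to right as drawn, a Claisen-type [3,3]-sigmatropic rearrangement of an allyl vinyl or allyl aryl ether, sulfide or amine each time.

One thing separates the two drawings: the group on C3, a 3,5-difluorophenyl ring in the 3,5-difluorophenyl member and a dimethylcarbamoyl group in the dimethylcarbamoyl member. Left-hand side, both members: C9 carries a methoxy group, a double bond to the methylene carbon C7 and a single bond to O4. O4 is bonded to the methylene carbon C6, C6 to C3, and C3 carries a double bond to the methylene end C8. So the left-hand side is an open-chain ether with two carbon-carbon double bonds.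

Right-hand side, both members: a methyl ester at C9, joined through the chain C7 and C8 to C3, with C6 as the methylene end on C3. The oxygen O4 belongs to the ester now, as its carbonyl oxygen.

Bond changes, same in both members: C7-C8 forms, a new bond that the left-hand side lacks, and O4-C6 breaks. C9-O4 rises to a double bond, and so does C6-C3. C7-C9 drops to a single bond, and so does C3-C8.

Where the changed group stands: on C3 on each side, an atom whose bonds change, directly next to C6 and C8.

Only the medium changes; the reaction energies stay electronic and at B3LYP-D3(BJ)/def2-SVP; either member's reaction energy is a difference between the reactant and the product, each at its lowest located minimum: right-hand side less left-hand side; two reaction energies within 1.0 kcal/mol of each other are too close to call; otherwise the more negative one is named as the lower; structures are not part of the comparison: reactants and products are the gas-phase ones in both media.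

In the gas phase the 3,5-difluorophenyl member shows a reaction energy of -35.7 kcal/mol, the dimethylcarbamoyl member one of -38.2 kcal/mol; the dimethylcarbamoyl member's reaction energy is the lower of the two, by 2.5 kcal/mol.

In a conductor-like polarizable continuum model of acetonitrile, -36.8 kcal/mol is computed as the reaction energy of the 3,5-difluorophenyl member, -37.9 kcal/mol as that of the dimethylcarbamoyl member; the difference comes to 1.1 kcal/mol, and the lower value belongs to the dimethylcarbamoyl member.

On paper, the dimethylcarbamoyl member's reaction forwards and the 3,5-difluorophenyl member's backwards add up to an exchange, whose energy is the dimethylcarbamoyl member's reaction energy less the 3,5-difluorophenyl member's.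

Between the gas phase and the conductor-like model of acetonitrile the shifts in reaction energy are -1.1 kcal/mol for the 3,5-difluorophenyl member, +0.3 kcal/mol for the dimethylcarbamoyl member; with its sign, the difference is -2.5 kcal/mol before and -1.1 kcal/mol after the change, 1.4 kcal/mol apart.

In this class, where 1,477 pairs of 1,515 reactions are counted, one reaction energy shifts by 1.1 kcal/mol and a pair's difference by 0.5 kcal/mol (median sizes); in eight pairs out of ten the difference changes by 1.1 kcal/mol at most; of 1,083 pairs with a lower member in the gas phase, that member is still the lower in the conductor-like model of acetonitrile in 952, the other one in none, and the call is too close in 131; this pair is part of that count.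

Looking ahead to the next pair of this class, the difference in the conductor-like model of acetonitrile can be put equal to the one in the gas phase, a rule that is off by 1.1 kcal/mol or less eight times out of ten; in 952 of the 1,083 ranked pairs the lower member stays the same; single reaction energies are shifted at least twice as much, 1.1 kcal/mol against 0.5 kcal/mol in the median; agreement between the two settings is counted; the accuracy of the continuum model is a separate matter.

Carried over unchanged, this pair's difference would be off by 1.4 kcal/mol, outside the 1.1 kcal/mol allowed; the ranking is the same both times: the dimethylcarbamoyl member lies lower in the gas phase and in the conductor-like model of acetonitrile.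

How often such an estimate holds was counted on some computed cases of the class; for further cases it may hold less often.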